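Start with the ring as drawn: `C[Si](C)(C)O[C:1]1=[CH:8][CH2:5][O:2][S@@:3](=O)[CH2:9]1`. What sits on the reacting atoms? C1 carries the trimethylsiloxy group and stands in a double bond to C8. C9, a methylene, joins C1 to the sulfur S3. C5, a second methylene, joins C8 to the ring oxygen O2. S3 bears a second oxygen outside the ring and is a stereocentre. Count round and you get a ring of six atoms: C1, C8, C5, O2, S3, C9.

Now the reaction as a whole: `C[Si](C)(C)O[C:1]1=[CH:8][CH2:5][O:2][S@@:3](=O)[CH2:9]1>>C[Si](C)(C)O[C:1]([CH:8]=[CH2:5])=[CH2:9].O=[S:3]=[O:2]`. Which bonds go? C9-S3 breaks and C5-O2 breaks, in the same step, and the ring comes apart into the diene `[CH2:5]=[CH:8][C:1](=[CH2:9])O[Si](C)(C)C` and sulfur dioxide, `O=[S:3]=[O:2]`. C9-C1 rises to a double bond. C8-C5 rises to a double bond. C1-C8 drops to a single bond. O2-S3 rises to a double bond in the departing sulfur dioxide.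

Where, then, is the fork? Both paths start from the same reactant, change the same bonds and end in the same two molecules. In each, the reacting atoms form a ring of six atoms at the transition state. What separates the paths is the name of that shape: one is endo, the other exo.

Which transition state should sit lower? The forecaster pictured the sulfinyl oxygen tucked over the emerging diene in the endo shape. The forecaster reasoned that this oxygen could reach the C1-C8 part of the diene through its orbitals, a stabilising contact that the exo shape would lack. The forecaster argued that the dipoles would line up slightly in favour of the endo shape as well. The forecaster expected that the endo path would have the lower barrier, and it guessed a figure for the gap.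

The level is ωB97M-V/def2-TZVP//B3LYP-D3(BJ)/def2-SVP in the gas phase and the energies are given in electronic energy, unless something else is named; a barrier is counted from the reactant at its lowest located minimum. On the ordering of the two paths, the blind forecast that the endo path would have the lower barrier holds: the barrier in electronic energy above the reactant at its lowest located minimum at ωB97M-V/def2-TZVP//B3LYP-D3(BJ)/def2-SVP in the gas phase on the exo path, 22.7 kcal/mol, is higher than that on the endo path, 18.4 kcal/mol. The blind forecast of 1.5 kcal/mol for the gap by which the endo path would lie below the other, both barriers taken in electronic energy above the reactant at its lowest located minimum at ωB97M-V/def2-TZVP//B3LYP-D3(BJ)/def2-SVP in the gas phase, came out 2.8 kcal/mol too small.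

What does the calculation make of that gap? The barrier in electronic energy above the reactant at its lowest located minimum at ωB97M-V/def2-TZVP//B3LYP-D3(BJ)/def2-SVP in the gas phase of the endo path lies 4.3 kcal/mol below that of the exo path, and the endo path is favoured over the exo path, of the paths computed.

Now follow each path to its transition state. The bond orders are of Wiberg's kind, in the IAO basis and the charges are IAO charges, at B3LYP-D3(BJ)/def2-SVP. The transition state is central in both paths. Take the carbon-oxygen bond that breaks: in the calculation, C5-O2 stands at 63% of its change in bond order at the endo transition state. On that same path, C5-O2 is further along than C9-S3 at the endo transition state. Turn to the exo path, and C5-O2 stands at 58% of its change in bond order at the exo transition state.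

What do the two paths share at this point? The two paths are about the same in the share of its change in bond order that C9-S3 has made, the charge on C9, the charge on C5 and the charge on O2, all at the transition state.

Now look at sulfur. The calculation places a charge of 1.28 e on S3 at the endo transition state and a charge of 1.26 e on S3 at the exo transition state.

And the products, once the diene and sulfur dioxide stand apart? The reaction energy in electronic energy between the separate, relaxed molecules of the two sides at ωB97M-V/def2-TZVP//B3LYP-D3(BJ)/def2-SVP in the gas phase on the exo path, 9.1 kcal/mol, and that on the endo path, 8.6 kcal/mol, are about the same.

To close the case, the barrier in electronic energy above the reactant at its lowest located minimum at B3LYP-D3(BJ)/def2-SVP in the gas phase on the exo path, 18.6 kcal/mol, is higher than that on the endo path, 14.4 kcal/mol.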